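`[CH:3]#[N+:2][CH2-:5].C[C:6]#[C:8]c1ccoc1>>C[C:6]1=[C:8](c2ccoc2)[CH2:5][N:2]=[CH:3]1`

`c1ccc([C:3]#[N+:2][CH2-:5])cc1.C[C:6]#[C:8]c1ccoc1>>C[C:6]1=[C:8](c2ccoc2)[CH2:5][N:2]=[C:3]1c1ccccc1`

The pair shown is made of two reactions of a single class: from left to right as drawn, a 1,3-dipolar cycloaddition of a nitrile ylide to an alkyne each time.

The one change: the hydrogen on C3 in the hydrogen member is a phenyl group in the phenyl member. Left-hand side, both members: two separate molecules. One is the nitrile ylide, a chain in which C3 is triple-bonded to N2 and N2 is singly bonded to C5, a methylene end. N2 has a positive formal charge and C5 a negative one. The other is the alkyne, with C6 triple-bonded to C8; C6 carries a methyl group and C8 a furan ring.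

Right-hand side, both members: one neutral molecule with a new five-membered ring. Its ring atoms, in order, are C3, N2, C5, C8 and C6. New on this side are C3-C6 and C5-C8, and each of them joins one ylide carbon to one alkyne carbon. Gone on this side: both triple bonds and both formal charges. C6-C8 is drawn as a double bond here, and the ylide's carbon-nitrogen triple bond is now a carbon-nitrogen double bond. C5 is a ring methylene, bonded to N2 and C8.

The varied group sits directly on C3, an atom whose bonds change, on both sides: at the end of the ylide chain on the left, and on the ring carbon between N2 and C6 on the right.

The four numbers rest on the structures optimised at B3LYP-D3(BJ)/def2-SVP, on which the harmonic frequencies are computed at the same level; the reaction energies compared come from the single level B3LYP-D3(BJ)/def2-SVP, for the gas phase; lower means more negative or less positive, and a lower member is named only where the two differ by more than 1.0 kcal/mol; for both members the reaction energy is taken between the separate, relaxed molecules of the two sides, right-hand side less left-hand side; in the free energies the temperature is 298.15 K and each molecule is an ideal gas at 1 atm; both reactions join two molecules into one; the entropy lost with the free motion of two molecules enters only the free energy, with a plus sign.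

The reaction energies in electronic energy are -91.0 kcal/mol (the hydrogen member) and -89.9 kcal/mol (the phenyl member); the difference comes to 1.1 kcal/mol, and the lower value belongs to the hydrogen member.

In free energy the hydrogen member shows a reaction energy of -70.8 kcal/mol, the phenyl member one of -68.9 kcal/mol; the difference comes to 1.9 kcal/mol, and the lower value belongs to the hydrogen member.

The difference, the phenyl member's reaction energy less the hydrogen member's, is what a formal exchange would cost or give: the phenyl member's reaction forwards together with the hydrogen member's backwards.

The shifts from electronic energy to free energy are +20.2 kcal/mol (the hydrogen member) and +21.0 kcal/mol (the phenyl member); the difference was +1.1 kcal/mol and becomes +1.9 kcal/mol: a change of 0.8 kcal/mol.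

The count for this class covers 175 pairs built from 187 reactions: 0.4 kcal/mol is the median size of a difference's change, 19.3 kcal/mol that of a reaction energy's shift; in eight pairs out of ten the change is 0.8 kcal/mol or less; 99 pairs can be ranked in electronic energy, and in free energy the ranking is unchanged in 82, reversed in none and lost, as too close, in 17; that count includes this pair.

For a pair of the class that was not counted, estimate the difference in free energy by the one in electronic energy; eight times out of ten the two lie within 0.8 kcal/mol; in 82 of the 99 ranked pairs the lower member stays the same; the 0.4 kcal/mol of a difference compares with 19.3 kcal/mol for a reaction energy on its own: at least double; the accuracy of the harmonic treatment is not what these counts test.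

For this pair the rule is off by 0.8 kcal/mol, a miss within the 0.8 kcal/mol that covers eight pairs in ten; the ranking is the same both times: the hydrogen member lies lower in electronic energy and in free energy.

How often such an estimate holds was counted on some computed cases of the class; for further cases it may hold less often.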